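One swap: the dipole `C/[N+:7]([CH2-:1])=[CH:4]\[C:5](C)=O` carries an acetyl group on C4, and in `C=C/[CH:4]=[N+:7](\C)[CH2-:1]` a vinyl group stands on that same atom. Everything else stays put: a methyl group on N7, a methylene end at C1, and the same alkene `C/[CH:6]=[CH:8]\CC#N`, with a methyl group on C6 and a cyanomethyl group on C8.

Both steps as drawn: `C/[N+:7]([CH2-:1])=[CH:4]\[C:5](C)=O.C/[CH:6]=[CH:8]\CC#N>>C[N:7]1[CH2:1][C@H:6](C)[C@H:8](CC#N)[C@@H:4]1[C:5](C)=O` for the acetyl member and `C=C/[CH:4]=[N+:7](\C)[CH2-:1].C/[CH:6]=[CH:8]\CC#N>>C=C[C@@H:4]1[N:7](C)[CH2:1][C@H:6](C)[C@@H:8]1CC#N` for the vinyl member. C4-C8 and C1-C6 form, and C8-C6 and C4-N7 each drop to a single bond. C4, N7 and C1 are joined in a row and C6 is joined to C8, so a ring of five atoms closes. The swapped group sits directly on C4, an atom that gains a bond.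

Open questions for later me: what does the swap do to the barrier? Does the charge shift at C4 alone, or at C1 and C8 as well? Do the two new bonds come along any differently? And where does each step end?

Barriers now. Unless something else is named, barriers are counted from the separated molecules and given in electronic energy, in the gas phase, at ωB97M-V/def2-TZVP//B3LYP-D3(BJ)/def2-SVP. The calculation finds that going from the acetyl member to the vinyl member lowers the barrier in electronic energy above the separated molecules at ωB97M-V/def2-TZVP//B3LYP-D3(BJ)/def2-SVP in the gas phase by 5.5 kcal/mol, from 4.0 kcal/mol to -1.5 kcal/mol. Computed alongside, the barrier in electronic energy above the separated molecules at B3LYP-D3(BJ)/def2-SVP in the gas phase for the acetyl member, -0.1 kcal/mol, is higher than that for the vinyl member, -5.3 kcal/mol.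

Now the two transition states. By bond order is meant the Wiberg bond order in the IAO basis, by charge the IAO charge, at B3LYP-D3(BJ)/def2-SVP. The transition state is early in both members. The acetyl member's transition state is endo, with the carbonyl group turned s-cis to the reacting C4-N7 double bond; the vinyl member's is endo.

Take C4-C8, on the atom with the swapped group, then C1-C6 at the methylene end: how far has each come? The two members are about the same in the share of its change in bond order that C4-C8 has made, the share of its change in bond order that C1-C6 has made and the charge on C6, all at the transition state.

Then the charges on three reacting atoms. Starting with the atom that holds the group, the charge on C4 at the transition state of the vinyl member, -0.12 e, is more positive than that at the transition state of the acetyl member, -0.18 e. At the alkene end of that new bond, the charge on C8 at the transition state of the vinyl member, -0.19 e, is more negative than that at the transition state of the acetyl member, -0.16 e. Over at the methylene end of the dipole, the charge on C1 at the transition state of the acetyl member, -0.19 e, is more positive than that at the transition state of the vinyl member, -0.25 e.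

Each product keeps its group on C4 in the new ring. As for where the computed step ends, the reaction energy in electronic energy between the separate, relaxed molecules of the two sides at ωB97M-V/def2-TZVP//B3LYP-D3(BJ)/def2-SVP in the gas phase for the vinyl member, -69.9 kcal/mol, is lower than that for the acetyl member, -60.9 kcal/mol.

And the charge on C1 at the transition state, does it go along with the barrier here?

In this pair the lower barrier in electronic energy above the separated molecules at ωB97M-V/def2-TZVP//B3LYP-D3(BJ)/def2-SVP in the gas phase goes with the more negative charge on C1 at the transition state.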